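In `C[C:5](Br)=[CH2:1]` the carbon C5 carries a methyl group and a bromine atom, and C1 is a methylene end, joined to C5 by the double bond. C5 bears no hydrogen, while C1 bears two. In the peracid `C[C:6](=[O:7])[O:9][OH:2]` the carbon C6 carries a methyl group, a doubly bonded O7 and a singly bonded O9. O9 is joined to O2, and O2 carries H2, so the peroxy chain ends in a hydroxyl group. The change as drawn is `C[C:5](Br)=[CH2:1].C[C:6](=[O:7])[O:9][OH:2]>>C[C@:5]1(Br)[CH2:1][O:2]1.C[C:6]([OH:7])=[O:9]`.

Reading the two sides against each other gives the bond changes. O2 leaves the peracid and ends up on the alkene carbons. C1-O2 forms, and C5-O2 forms as well, closing a three-membered ring of C1, C5 and O2. O2-O9 breaks, which separates O2 from the rest of the peracid. C1-C5 drops to a single bond and remains as the carbon-carbon side of the ring. In the product O2 holds two ring bonds and no hydrogen, so O2-H2 breaks. H2 ends up on O7, where the new bond H2-O7 forms.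

The acid fragment changes as well. O7 starts as the doubly bonded oxygen of the peracid and ends as the hydroxyl oxygen of `C[C:6](=[O:9])[OH:7]`. C6-O7 drops to a single bond. O9 starts singly bonded to C6 and ends as the doubly bonded oxygen. O9-C6 rises to a double bond. The fragment thus keeps its atoms and exchanges the roles of its two oxygens. C5 keeps its methyl group and its bromine atom, so the epoxide `C[C@:5]1(Br)[CH2:1][O:2]1` bears both on one ring carbon, with C1 as the ring methylene. C5 now has four different substituents and is drawn with one definite configuration. All of these bond changes belong to one step, which passes through one saddle point. How high is that saddle point?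

Energies are electronic, at B3LYP-D3(BJ)/def2-SVP; the barrier is counted from the complex of the two partners; each number in a solvent rests on single points at the gas-phase geometries and is set against the gas phase; 0.5 kcal/mol or less counts as about the same. The calculation finds for this step a barrier of 22.0 kcal/mol in the gas phase. With the conductor-like model, acetonitrile lowers the barrier by 3.6 kcal/mol; toluene lowers it by 1.9 kcal/mol. With SMD, acetonitrile lowers the barrier by 2.7 kcal/mol; toluene lowers it by 1.5 kcal/mol. For acetonitrile SMD leaves the barrier 0.9 kcal/mol above the conductor-like model's, the larger of the two gaps between the models. The charges are IAO charges. The named atoms are the alkene carbons C1 and C5, the peroxy atoms O2 and H2, and C6, O7 and O9 of the acid fragment: C1-O2, C5-O2 and H2-O7 form; O2-H2 and O2-O9 break; O9-C6 rises to a double bond; C1-C5 and C6-O7 drop to single bonds. Signs aside, the named atoms bear 0.17 e more charge at the transition state than at the reactant end of the path. Of every 100 steps computed alike whose named atoms bear over 0.10 e more charge, signs aside, at the transition state, acetonitrile in the conductor-like model lowers the barrier in 64, leaves it about the same in 20 and raises it in 16: this step is one of the 64 with the lower barrier; in SMD acetonitrile lowers this step's barrier.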